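`[H]/[N:6]=[C:7](\[NH2:2])[N:4](O)[C:9]#N`

Three nitrogen atoms sit on C7 in this reactant, and one of them, N4, also carries a hydroxyl group and a cyano group. The reaction as drawn is `[H]/[N:6]=[C:7](\[NH2:2])[N:4](O)[C:9]#N>>O[N:4]=[C:7]=[NH:6].N#[C:9][NH2:2]`. In this step a carbon-nitrogen bond forms, two carbon-nitrogen bonds break and a carbon-nitrogen single bond becomes a double bond; the steps of its class, steps that start from one molecule, taken from a public data set and computed anew, all share this pattern of bonds between the same elements. Membership goes by the changing bonds and by which of them share an atom, not by what else the molecule bears; the largest member has 10 non-hydrogen atoms.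

What is the starting molecule? It is a guanidine, `[H]/[N:6]=[C:7](\[NH2:2])[N:4](O)[C:9]#N`. C7 has a double bond to N6, which bears one hydrogen, and single bonds to N2 and N4. N2 is the nitrogen of an amino group. N4 has three single bonds: to C7, to the hydroxyl oxygen and to C9. C9 is the carbon of the cyano group, and the drawing shows no bond between it and N2.

Which bonds change? N4-C9 breaks, which parts the cyano group from N4. C7-N2 breaks, which parts the amino group from C7. N2-C9 forms. N4-C7 rises to a double bond.

What do the reacting atoms form at the saddle point? Four of the five labelled atoms, N2, C7, N4 and C9, form a ring there, and N6 lies outside it.

What comes out? One molecule gives two. One is cyanamide, `N#[C:9][NH2:2]`, with N2 as its amino nitrogen on C9. The other is a carbodiimide, `[NH:6]=[C:7]=[N:4]O`: C7 now bears two double bonds, to N4 and N6, and N4 bears C7 and the hydroxyl group.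

In this class one molecule passes through the saddle point; its barriers here are measured from the minimum at the reactant end of the path, at B3LYP-D3(BJ)/def2-SVP, on that level's own geometries and harmonic frequencies, the gas ideal at 1 atm, 298.15 K. A free energy of activation holds more than the electronic barrier: the changes in zero-point energy and thermal enthalpy, and the entropy change times minus the temperature. In electronic energy the barrier is 67.6 kcal/mol, in free energy 66.7 kcal/mol: this step's correction comes to -0.9 kcal/mol. 156 of this class's steps give a median correction of -1.9 kcal/mol; their middle four fifths span -3.6 kcal/mol to -0.6 kcal/mol; the step told here lies inside that range. With only the electronic barrier of a further step in hand: take off 1.9 kcal/mol, keep 1.7 kcal/mol as margin; at least four of five counted steps lay inside. Applied here the rule yields 65.7 kcal/mol, the calculation 66.7 kcal/mol; that leaves 1.0 kcal/mol, which is inside the margin.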